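A ring of six reacting atoms stands at the saddle point of this step, and every bond that changes lies within it: `C[CH:5]=[CH2:8].ON[CH2:4][CH3:6]>>C[CH2:5][CH3:8].ON[CH:4]=[CH2:6]`. A class here gathers steps in which the same bonds change; in this step two carbon-hydrogen bonds form, two carbon-hydrogen bonds break, a carbon-carbon single bond becomes a double bond and a carbon-carbon double bond becomes a single bond; its fellow members are steps that start from two molecules, from a public data set, recomputed here. Of a structure only the changing bonds, and which of them have an atom in common, decide on membership; 10 non-hydrogen atoms is the largest member's size. One molecule is propene, `[CH2:8]=[CH:5]C`: C5 is its internal alkene carbon and carries the methyl group, and C8 is the methylene end of the double bond. The other is ethylhydroxylamine, `[CH3:6][CH2:4]NO`, in which a nitrogen bears a hydroxyl group and an ethyl group. C4 is the methylene carbon of that ethyl group, bonded to the nitrogen, and C6 is its methyl carbon. H4 sits on C4 and H6 sits on C6. At the saddle point the ring runs C5, C8, H6, C6, C4, H4 and closes back on C5. The H4-C4 bond breaks and C5-H4 forms; the H6-C6 bond breaks and C8-H6 forms. C4-C6 rises to a double bond, and C5-C8 drops to a single bond. New in propane, `C[CH2:5][CH3:8]`, are the former H4 on C5 and the former H6 on C8. New in ethenylhydroxylamine, `[CH2:6]=[CH:4]NO`, is the alkene unit, with the nitrogen on C4 and C6 as its methylene end. In this class two molecules meet at the saddle point; level, geometries and harmonic frequencies: B3LYP-D3(BJ)/def2-SVP, gas phase; both barriers count from the separated molecules. To the electronic barrier is added the change in zero-point energy, the energy that a molecule's vibrations keep even at absolute zero. In electronic energy the barrier is 44.6 kcal/mol, with zero-point energy 40.6 kcal/mol: this step's correction comes to -4.0 kcal/mol. Counted over 74 of the class's steps, the correction has a median of -3.3 kcal/mol; the middle four fifths reach from -4.0 kcal/mol to -2.7 kcal/mol; the step told here lies at the lower end of that range. To estimate a further step of this class, take 3.3 kcal/mol off its electronic barrier and expect to be within 0.7 kcal/mol, as for at least four in five counted steps. On this step the rule predicts 41.3 kcal/mol, the calculation finds 40.6 kcal/mol, 0.7 kcal/mol away, inside the margin. On the same geometries the more reliable ωB97M-V/def2-TZVP gives this step an electronic barrier of 52.8 kcal/mol.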